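How high is the barrier for this step? Begin with the drawing.

`[CoH:4]<-1(<-[C-]#[O+])(<-[CH:5](=[CH2:2]1)C[C@@H](C1CCCCC1)Nc1c(C)ccc(c1)C)(<-[P:1](C)(C)C)<-[C-]#[O+]>>[Co:4]([C@H:5]([CH3:2])C[C@@H](C1CCCCC1)Nc1cc(ccc1C)C)(<-[P:1](C)(C)C)(<-[C-]#[O+])<-[C-]#[O+]`

In the starting complex Co4 bears trimethylphosphine and two carbon monoxide ligands. The alkene C5-C2 sits side-on on Co4, and C5 carries the side chain with its cyclohexyl ring and aryl amine. What happens here is an insertion of an alkene into a cobalt-hydrogen bond that gives the branched alkyl. C2-H4 forms while Co4-H4 and Co4-C2 turn into an agostic contact. Both geometries and energies were obtained with OrbMol v2, a neural network potential; OrbMol v2 imitates ωB97M-V/def2-TZVPD, and a small network taught at this level on like steps corrected both geometries and energies. All three points were calculated with paired spins, as a singlet.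

The forecaster saw the drawing, the kind of step, the method and a note on the starting form, but no number. The forecaster read the start as a saturated metal hydride, roughly a trigonal bipyramid, with H4 and P1 on the axis and the alkene lying among the carbonyls. It reasoned that the alkene had to turn first to bring C2 towards H4, at a cost in back-bonding that it mistakenly assigned to the carbonyls rather than to the alkene, and that this turn added to the barrier. It judged that the strong phosphine opposite H4 weakened the metal-hydrogen bond and made the hydride more mobile, which favoured an already easy migration to a terminal alkene carbon. It allowed a little extra for C5 ending on the metal beside the chain bearing the cyclohexyl ring. The forecaster expected an agostic contact to recover part of the lost electron count, and it reasoned that strain around the branched alkyl still left the step slightly uphill. It pictured an early to middling saddle point, with H4 still firmly on cobalt.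

And what came out? Gas-phase electronic energy is meant, measured from the starting form. This step has an activation barrier of 8.0 kcal/mol. The barrier rests on a single starting conformer. The guess for the barrier, 12.0 kcal/mol, came out 4.0 kcal/mol too high. Zero-point energy is missing from the electronic energies, and a hydrogen moves in this step. The step ends 2.4 kcal/mol above its start, with 5.6 kcal/mol for the reverse step. On end minus start the forecaster said 4.0 kcal/mol, which is 1.6 kcal/mol too high.

Now follow the hydrogen. Co4-H4 goes from 1.46 Å through 1.49 Å in the transition state to 1.73 Å. On Co4-H4 at the transition state the forecaster offered 1.54 Å, which is 0.05 Å too long. C2-H4 is 1.63 Å at the transition state and 1.17 Å in the second minimum. For C2-H4 in the transition state the guess came to 1.70 Å, 0.07 Å too long. The drawing omits it, but at the end H4 and C2 are still held by Co4, an agostic contact. In the first minimum Co4-C2 is 2.06 Å, at the saddle point 2.10 Å, in the second minimum 2.19 Å. Co4-C5 runs from 2.08 Å at the saddle point to 1.96 Å in the second minimum, and in the first minimum C5-C2 is 1.40 Å, at the transition state 1.40 Å, in the second minimum 1.50 Å. At the transition state the angle C5-Co4-H4 comes to 87°, and at the transition state the angle Co4-H4-C2 comes to 84°.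

Then look around the metal. The alkene starts turned across the bond from Co4 to H4 and must line up on the way. On Co4, P1 starts opposite H4, and at the end it stands beside H4. Co4-P1 stands at 2.17 Å in the transition state, against 2.22 Å in the first minimum and 2.18 Å in the second minimum. One arrangement of the ligands was computed, and no other reactive group of the molecule was examined. Just this step of the cycle was calculated. Which carbon ends on cobalt was set by the drawing and not found by the calculation.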